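`C/[N+:2]([CH2-:9])=[CH:4]/C#N.C[CH:3]=[CH2:1]>>C[N:2]1[CH2:9][C@@H:3](C)[CH2:1][C@@H:4]1C#N`

`C/[N+:2]([CH2-:9])=[CH:4]/C#N.N#CC[CH:3]=[CH2:1]>>C[N:2]1[CH2:9][C@@H:3](CC#N)[CH2:1][C@@H:4]1C#N`

Each of the two reactions drawn here, read from left to right, is a 1,3-dipolar cycloaddition of an azomethine ylide to an alkene.

The single change between the two structures is the group on C3, the inner carbon of the alkene: the methyl member carries a methyl group there, and the cyanomethyl member carries a cyanomethyl group, a methylene unit bearing a cyano group. The alkene is propene in the methyl member and allyl cyanide in the cyanomethyl member. The ylide is the same molecule in both. Its N2 bears a methyl group and a formal positive charge; N2 is joined to C9, a methylene end with a formal negative charge, and by a double bond to C4, which carries a cyano group and one hydrogen. Two bonds form in each reaction: C4-C1 joins that cyano-bearing carbon to the terminal methylene of the alkene, and C9-C3 joins the methylene end of the ylide to the substituted alkene carbon. The changed group therefore sits directly on an atom that gains a bond. C1-C3 and N2-C4 each drop to a single bond, and no bond breaks in either drawing. Each product is a pyrrolidine, a five-membered ring of N2, C9, C3, C1 and C4, with a methyl group on N2, a cyano group on C4 and the varied group on C3.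

Both levels use one set of geometries, optimised at B3LYP-D3(BJ)/def2-SVP; gaps of 1.0 kcal/mol or less are left uncalled; either member's barrier starts from the separated molecules; the kind of energy and the medium stay the same throughout: electronic energy, in the gas phase. Each member's transition state is the endo one; the exo paths are not compared here.

At M06-2X/def2-TZVP, the methyl member has a barrier of 4.8 kcal/mol and the cyanomethyl member one of 2.2 kcal/mol; the cyanomethyl member's is the lower by 2.6 kcal/mol.

The methyl member's barrier stands at 4.7 kcal/mol and the cyanomethyl member's at 2.0 kcal/mol at ωB97M-V/def2-TZVP; the cyanomethyl member's is the lower by 2.7 kcal/mol.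

Set against M06-2X/def2-TZVP, ωB97M-V/def2-TZVP moves the methyl member's barrier by -0.1 kcal/mol and the cyanomethyl member's by -0.2 kcal/mol: the gap (the cyanomethyl member's barrier less the methyl member's) goes from -2.6 kcal/mol to -2.7 kcal/mol and so moves by 0.1 kcal/mol.

With 93 pairs of 110 reactions of this class counted, a barrier's move has a median size of 0.2 kcal/mol, a gap's move one of 0.2 kcal/mol, and eight of ten gaps move by no more than 0.4 kcal/mol; the order that is called at M06-2X/def2-TZVP, in 60 pairs, stands at ωB97M-V/def2-TZVP in 56, is turned round in none and is too close to call in 4; this pair is one of those counted.

When a further pair of the class is taken up, carry the gap over from M06-2X/def2-TZVP to ωB97M-V/def2-TZVP unchanged and allow 0.4 kcal/mol, which covers eight cases of ten; a barrier by itself moves by 0.2 kcal/mol in the median, no further than a gap (0.2 kcal/mol); what is counted is what the change of level does to a pair's gap, not the error of either level.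

The gap of this pair moves by 0.1 kcal/mol, which lies within the 0.4 kcal/mol that covers eight cases of ten; the pair's order holds: the cyanomethyl member has the lower barrier at M06-2X/def2-TZVP and at ωB97M-V/def2-TZVP.

How often such an estimate holds was counted on some computed cases of the class; for further cases it may hold less often.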